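`CCC[C:1](=O)[O:8]/[CH:3]=[CH:2]\[C:4](C)=[O:5]`

Let us start with what the drawing gives us. C1 is the carbonyl carbon of a butanoyl group, and in the reactant it is bonded to O8. O8 sits on C3, which carries one hydrogen and is double-bonded to C2. C2 is joined to C4, and C4 carries a methyl group and the ketone oxygen O5. So the chain of atoms runs O8, C3, C2, C4, O5, with an oxygen at each end.

Here is the step as we draw it: `CCC[C:1](=O)[O:8]/[CH:3]=[CH:2]\[C:4](C)=[O:5]>>CCC[C:1](=O)[O:5]/[C:4](C)=[CH:2]\[CH:3]=[O:8]`.

As drawn, from left to right, this step is a 1,5-shift of an acyl group between the two oxygens of an enol ester of a 1,3-dicarbonyl compound.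

Reading the two sides against each other, we see O5-C1 form and O8-C1 break. In the drawing, C3-O8 rises to a double bond and C4-C2 rises to a double bond. O5-C4 drops to a single bond, and C2-C3 drops to a single bond.

How high is the saddle point between these two structures? And what do we mean by its height, when one saddle point can carry several numbers? We need a convention on the board: what follows is electronic energy at ωB97M-V/def2-TZVP on geometries from B3LYP-D3(BJ)/def2-SVP in the gas phase wherever nothing else is named, with each barrier counted from the reactant at its lowest located minimum.

The calculation gives this step a 17.0 kcal/mol barrier in electronic energy above the reactant at its lowest located minimum at ωB97M-V/def2-TZVP//B3LYP-D3(BJ)/def2-SVP in the gas phase.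

Now let us ask about the starting point of the count. The path itself begins at a minimum at its reactant end, and we can treat that minimum as a starting point of its own. Counting from there, we write down a 14.9 kcal/mol barrier in electronic energy above the minimum at the reactant end of the path at ωB97M-V/def2-TZVP//B3LYP-D3(BJ)/def2-SVP in the gas phase.

Next we keep the geometries and change the level. The barrier in electronic energy above the reactant at its lowest located minimum in the gas phase, always with the saddle point and the minima on both sides as optimised at B3LYP-D3(BJ)/def2-SVP, comes to 14.5 kcal/mol at B3LYP-D3(BJ)/def2-SVP, 14.8 kcal/mol at B3LYP-D3(BJ)/6-31G(d), 19.2 kcal/mol at M06-2X/6-31G(d), 19.5 kcal/mol at M06-2X/def2-TZVP and 17.0 kcal/mol at ωB97M-V/def2-TZVP.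

What does each of these shifts come to against the level of the geometry itself? We take the basis set change on the same functional to begin with: going from B3LYP-D3(BJ)/def2-SVP to B3LYP-D3(BJ)/6-31G(d)//B3LYP-D3(BJ)/def2-SVP, in electronic energy in the gas phase, moves the barrier, counted from the reactant at its lowest located minimum, by 0.3 kcal/mol, which counts as about the same.

Turning to the other functional, going from B3LYP-D3(BJ)/def2-SVP to M06-2X/6-31G(d)//B3LYP-D3(BJ)/def2-SVP, in electronic energy in the gas phase, raises the barrier, counted from the reactant at its lowest located minimum, by 4.7 kcal/mol.

With its larger basis set, going from B3LYP-D3(BJ)/def2-SVP to M06-2X/def2-TZVP//B3LYP-D3(BJ)/def2-SVP, in electronic energy in the gas phase, raises the barrier, counted from the reactant at its lowest located minimum, by 5.0 kcal/mol.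

Where does the step lead, once the acyl group stands on O5?

The path has a 0.8 kcal/mol reaction energy in electronic energy between the minima at the two ends of the path at B3LYP-D3(BJ)/def2-SVP in the gas phase.

It also has a 1.5 kcal/mol reaction energy in electronic energy between the minima at the two ends of the path at ωB97M-V/def2-TZVP//B3LYP-D3(BJ)/def2-SVP in the gas phase.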